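`COC(=O)[N-:6][N+:1](C)=[CH2:4].C[CH:5]=[CH2:7]>>COC(=O)[N:6]1[N:1](C)[CH2:4][C@@H:5](C)[CH2:7]1`

`COC(=O)[N-:6][N+:1](C)=[CH2:4].C[Se][CH:5]=[CH2:7]>>COC(=O)[N:6]1[N:1](C)[CH2:4][C@@H:5]([Se]C)[CH2:7]1`

Taken from left to right as drawn, the one reaction is a 1,3-dipolar cycloaddition of an azomethine imine to an alkene and so is the other.

Both members start from one and the same azomethine imine, `[CH2:4]=[N+:1](C)[N-:6]C(=O)OC`: an ester group stands on the anionic nitrogen N6, and the cationic nitrogen N1, which carries a methyl group, is double-bonded to the methylene carbon C4. The other molecule on the left-hand side is an alkene with the double bond C5-C7, in which C7 is a methylene end and C5 bears one substituent: `[CH2:7]=[CH:5]C` in the methyl member, `[CH2:7]=[CH:5][Se]C` in the methylseleno member. The right-hand side of each reaction is one molecule, a five-membered ring with two adjacent nitrogen atoms: `COC(=O)[N:6]1[CH2:7][C@H:5](C)[CH2:4][N:1]1C` for the methyl member, `COC(=O)[N:6]1[CH2:7][C@H:5]([Se]C)[CH2:4][N:1]1C` for the methylseleno member. In both members, C4-C5 forms and N6-C7 forms. C4-N1 drops to a single bond, and C5-C7 drops to a single bond. The formal charges on N1 and N6 are absent from the ring, which runs through N6, N1, C4, C5 and C7. The one group that differs is the substituent on C5: a methyl group in the methyl member, and a methylseleno group, bound through selenium, in the methylseleno member. On both sides it sits directly on an atom whose bonds change: on the alkene carbon C5 on the left, and on the ring carbon C5, between C4 and C7, on the right.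

Which member has the lower, that is the more negative, reaction energy is said only for differences above 1.0 kcal/mol; the level B3LYP-D3(BJ)/def2-SVP and electronic energy are common to the four reaction energies; one definition serves both members: right-hand side less left-hand side, taken between the separate, relaxed molecules of the two sides; the structures of reactants and products were optimised once, in the gas phase, and both media use them. The methyl member has a reaction energy of -49.7 kcal/mol in the gas phase, the methylseleno member one of -48.3 kcal/mol, so that the methyl member lies 1.4 kcal/mol lower. In a conductor-like polarizable continuum model of toluene the reaction energy of the methyl member is -47.3 kcal/mol and that of the methylseleno member -45.7 kcal/mol: a difference of 1.6 kcal/mol, and the methyl member lies lower. Subtracting the methyl member's reaction energy from the methylseleno member's gives the energy of a formal exchange: the methylseleno member's reaction forwards, the methyl member's backwards. Between the gas phase and the conductor-like model of toluene the shifts in reaction energy are +2.4 kcal/mol for the methyl member, +2.6 kcal/mol for the methylseleno member: the difference goes from +1.4 kcal/mol to +1.6 kcal/mol, a change of 0.2 kcal/mol. For this class the count runs over 113 pairs, which draw on 146 reactions: this change of medium shifts a reaction energy by 2.3 kcal/mol and the difference within a pair by 0.5 kcal/mol, median sizes; in eight pairs out of ten the difference changes by at most 0.8 kcal/mol; 82 pairs can be ranked in the gas phase, and in the conductor-like model of toluene the ranking is unchanged in 75, reversed in none and lost, as too close, in 7; this pair is part of that count. Given a further pair from this class, estimate the difference in the conductor-like model of toluene by the one in the gas phase; eight times out of ten the two lie within 0.8 kcal/mol; the lower member stays the lower in 75 of 82 pairs that can be ranked; for a single reaction energy the median shift is 2.3 kcal/mol, two times the difference's 0.5 kcal/mol or more; the accuracy of the continuum model is not what these counts test. Carried over unchanged, this pair's difference would be off by 0.2 kcal/mol, within the 0.8 kcal/mol allowed; the methyl member stays the lower member, in the gas phase and in the conductor-like model of toluene.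

How often such an estimate holds was counted on some computed cases of the class; for further cases it may hold less often.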